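`C[Si:5](C)(C)[C@@H:3]1[CH:9]=[CH:4][CH:1]=[C:2]1F>>C[Si:5](C)(C)[C:2]1(F)[CH:3]=[CH:9][CH:4]=[CH:1]1`

`C[Si:5](C)(C)[C@H:3]1[CH:9]=[CH:4][CH:1]=[C:2]1[N+](=O)[O-]>>C[Si:5](C)(C)[C:2]1([N+](=O)[O-])[CH:3]=[CH:9][CH:4]=[CH:1]1`

The two reactions shown share their class: either one, taken from left to right as drawn, is a [1,5]-sigmatropic shift of a silyl group around a cyclopentadiene ring.

The fluoro member and the nitro member share one five-membered carbon ring, made up of C1, C2, C3, C4 and C9, and one trimethylsilyl group, whose silicon atom is Si5. On the left-hand side of each reaction stands a cyclopentadiene with Si5 attached to C3, a ring carbon that also bears a hydrogen; its ring double bonds are C4-C9 and C2-C1. On the right-hand side stands an isomeric cyclopentadiene with Si5 attached to C2. The bond Si5-C2 is new, and Si5-C3 is gone. C3-C9 and C1-C4 each rise to a double bond, while C4-C9 and C2-C1 each drop to a single bond. The one group that differs is the substituent on C2: a fluorine atom in the fluoro member, a nitro group in the nitro member. On the left-hand side, this group stands on C2, an atom whose bonds change, next to C3, which bears the silicon. On the right-hand side, it stands on the same atom, and C2 now carries both this group and Si5.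

Only the level changes; the reaction energies stay electronic and in the gas phase; reactants and products keep the structures optimised at B3LYP-D3(BJ)/def2-SVP, at whichever level their energy is computed; one definition serves both members: right-hand side less left-hand side, taken between the reactant and the product, each at its lowest located minimum; lower means further towards the negative; at 1.0 kcal/mol or less apart, two reaction energies are too close to call.

For the reaction energy at B3LYP-D3(BJ)/def2-SVP the calculation returns 8.9 kcal/mol for the fluoro member and 4.6 kcal/mol for the nitro member: a difference of 4.3 kcal/mol, and the nitro member lies lower.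

At B3LYP-D3(BJ)/def2-TZVP the reaction energy of the fluoro member is 7.8 kcal/mol and that of the nitro member 5.1 kcal/mol: a difference of 2.7 kcal/mol, and the nitro member lies lower.

The difference, the nitro member's reaction energy less the fluoro member's, is what a formal exchange would cost or give: the nitro member's reaction forwards together with the fluoro member's backwards.

As the level changes, the fluoro member's reaction energy shifts by -1.1 kcal/mol, the nitro member's by +0.5 kcal/mol; the difference reads -4.3 kcal/mol at B3LYP-D3(BJ)/def2-SVP and -2.7 kcal/mol at B3LYP-D3(BJ)/def2-TZVP and so changes by 1.6 kcal/mol.

For 132 pairs from 107 reactions of the class, a pair's difference changes by a median of 0.4 kcal/mol, against 0.4 kcal/mol for a reaction energy alone, both as sizes; in eight pairs out of ten the change is 0.8 kcal/mol or less; a lower member can be named at B3LYP-D3(BJ)/def2-SVP in 112 pairs: at B3LYP-D3(BJ)/def2-TZVP the same member is lower in 101, the other in none, and the call is too close in 11; this pair was itself counted.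

Looking ahead to the next pair of this class, estimate the difference at B3LYP-D3(BJ)/def2-TZVP by the one at B3LYP-D3(BJ)/def2-SVP; eight times out of ten the two lie within 0.8 kcal/mol; the lower member stays the lower in 101 of 112 pairs that can be ranked; here the difference is no steadier than a single reaction energy, whose median shift is 0.4 kcal/mol against 0.4 kcal/mol; agreement between the two settings is counted; the accuracy of either level is a separate matter.

Held against that rule, this pair's difference changes by 1.6 kcal/mol, outside the rule's 0.8 kcal/mol; and the nitro member keeps the lower reaction energy from B3LYP-D3(BJ)/def2-SVP to B3LYP-D3(BJ)/def2-TZVP.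

How often such an estimate holds was counted on some computed cases of the class; for further cases it may hold less often.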